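Begin at the reactant end of the path and trust only what is drawn. Two separate molecules stand there, the azide `Fc1ccc([N:1]=[N+:5]=[N-:8])cc1` and the alkyne `C[C:7]#[C:9]c1cccnc1`, and no bond joins them. In the azide, N1 carries the fluorinated benzene ring and is linked through N5 to the terminal N8. In the alkyne, C7 carries the methyl group and C9 carries the pyridine ring. What does the drawing commit us to? The reaction as drawn is `Fc1ccc([N:1]=[N+:5]=[N-:8])cc1.C[C:7]#[C:9]c1cccnc1>>C[c:7]1[n:8][n:5][n:1](-c2ccc(F)cc2)[c:9]1-c1cccnc1`. The step drawn here, read from left to right, is a 1,3-dipolar cycloaddition of an azide to an alkyne.

Check the right-hand side atom by atom, and take none of it on faith. N1 is bonded to C9 and N8 is bonded to C7, so two bonds form: N1-C9 and N8-C7. The fluorinated benzene ring stays on N1, the methyl group stays on C7, and the pyridine ring stays on C9. The product carries a five-membered ring. C9-C7 is drawn as a triple bond in the alkyne and as a ring bond in the product. N5-N8 belongs to the azide chain on one side and to the ring on the other. The drawing gives no energies and no distances along the way, and a sceptic wants both, with their terms stated openly. Unless something else is named, an energy here is an electronic energy at B3LYP-D3(BJ)/def2-SVP in the gas phase and a barrier is counted from the complex of the two partners. Bond orders are Wiberg bond orders in the IAO basis.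

Keep two atom pairs in view, N1 with C9 and N8 with C7. What do those pairs measure at a point close to the transition state? 24% of the way along the stretch of the path in which the bonds change, the electronic energy at B3LYP-D3(BJ)/def2-SVP in the gas phase lies 23.7 kcal/mol above the complex of the two partners; N1-C9 measures 2.32 Å (bond order 0.19), N8-C7 measures 2.12 Å (0.30). Where does the transition state lie? The transition state is reached at 28% of the stretch of the path in which the bonds change. How high is the barrier there? The calculation gives a 23.8 kcal/mol barrier above the complex of the two partners, in electronic energy at B3LYP-D3(BJ)/def2-SVP in the gas phase, and beside it stands a 27.4 kcal/mol barrier above the complex of the two partners, in electronic energy at ωB97M-V/def2-TZVP//B3LYP-D3(BJ)/def2-SVP in the gas phase. How far have the two forming bonds come at that transition state? Early or late is judged here by the bond orders: on average the two forming bonds have come 22% of their way at the transition state (early under 40%, late over 60%), which makes it early; the place on the way, in per cent of the stretch, is a second measure. The path runs in one stage.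

Now test the same two atom pairs on the far side of the transition state. What do N1-C9 and N8-C7 measure there, and where does the energy stand? 48% of the way along the stretch of the path in which the bonds change, the electronic energy at B3LYP-D3(BJ)/def2-SVP in the gas phase lies 16.2 kcal/mol above the complex of the two partners; N1-C9 measures 2.10 Å (bond order 0.45), N8-C7 measures 1.77 Å (0.71). The point at 48% of that stretch is not the path's end: its energy stands 73.7 kcal/mol above the minimum at the product end of the path. The step as drawn has a reaction energy of -57.5 kcal/mol between the minima at the two ends of the path, in electronic energy at B3LYP-D3(BJ)/def2-SVP in the gas phase.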